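Let us begin with what is drawn, and I want you to read the groups off the structures yourselves: `C[CH:4]=[N+:5]=[N-:1].C/[CH:8]=[N:2]/c1ccc(F)cc1>>C[C@H:4]1[N:5]=[N:1][N:2](c2ccc(F)cc2)[C@H:8]1C`. Which atoms react, and what do they carry? Take the diazo partner, `C[CH:4]=[N+:5]=[N-:1]`. Its carbon, C4, bears one methyl group and one hydrogen, and it is double-bonded to N5, the central nitrogen, which carries the formal plus charge. N1, at the end of the chain, carries the formal minus charge and is bonded to N5 alone. Now the imine, `C/[CH:8]=[N:2]/c1ccc(F)cc1`. Its carbon, C8, also bears one methyl group and one hydrogen. Its nitrogen, N2, bears an aryl group: a benzene ring with a fluorine atom para to the carbon joined to N2.

The step drawn here, read from left to right, is a 1,3-dipolar cycloaddition of a diazo compound to an imine.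

What does that mean for these atoms? Look at the product, `C[C@H:4]1[N:5]=[N:1][N:2](c2ccc(F)cc2)[C@H:8]1C`. C4 and C8 are joined: C4-C8 is a new bond. N1 and N2 are joined as well: N1-N2 is a new bond. So two bonds form, and a five-membered ring closes; going round it you meet C4, N5, N1, N2 and C8. What becomes of the double bonds that the partners bring? C4-N5 drops to a single bond. C8-N2 drops to a single bond. N5-N1 is drawn as a double bond on both sides of the arrow, and the formal charges on N5 and N1 are gone from the product as drawn. Does any bond break outright? None does: every atom of both partners stays in the product. The groups stay where they were. The ring carbons C4 and C8 each keep their methyl group and their hydrogen, and both are drawn as stereocentres. N2 keeps its aryl group, and N5 and N1 carry nothing beyond their ring bonds.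

Now go from the structures to the saddle point. There the five reacting atoms, C4, N5, N1, N2 and C8, form a ring. Where on its path does that saddle point lie, and how far have C4-C8 and N1-N2 come there?

How far a bond has come means the share that it has made of its change in Wiberg bond order between the path's two ends; energies are electronic, at B3LYP-D3(BJ)/def2-SVP, in the gas phase, counted from the complex of the two partners. The barrier comes to 18.6 kcal/mol, the reaction energy to -21.2 kcal/mol. At the saddle point C4-C8 measures 2.04 Å (bond order 0.47) and N1-N2 measures 2.36 Å (bond order 0.23). On the mean the two forming bonds have come 34% of their way at the saddle point; the 53 steps of its class computed alike show a median of 37%, eight of ten between 33% and 41%: this step lies at the lower edge of that span, within a point of its end. Halved at the median of their reaction energies, -14.6 kcal/mol, these steps show a median of 34% at the saddle points of the more downhill half and of 40% in the other half: in this class the bonds have come less far at the saddle points of the more downhill steps; this step is of the more downhill half. Three classes computed alike, in the order of their median reaction energies, each with that median and with the median of how far the bonds have come at its saddle points: 39 steps of the kind a 1,3-dipolar cycloaddition of a nitrile imine to an imine: -52.4 kcal/mol, 21%; this step's own class, 53 steps: -14.6 kcal/mol, 37%; 208 steps of the kind an ester pyrolysis (syn elimination of an acid from a carboxylic or carbonic ester): +8.8 kcal/mol, 53%. In 60 of every 100 steps of this step's class the bond that stands in C4-C8's place is further along at the saddle point than the one in N1-N2's, in 0 the other way round; in 40 the two are level or no call can be made; in this step C4-C8 is the further along. Within 4 points of the median of this step's class: there lie eight of ten or more of its steps, and so much a next step of the class has to allow for; less far the more downhill that next step is.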